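`CC/[CH:8]=[N+:1](\C)[CH2-:2].C/[CH:4]=[CH:7]\CO`

Bonds to make: C8-C4 and C2-C7, in this reaction: `CC/[CH:8]=[N+:1](\C)[CH2-:2].C/[CH:4]=[CH:7]\CO>>CC[C@@H:8]1[N:1](C)[CH2:2][C@H:7](CO)[C@@H:4]1C`. On the breaking side, C8-N1 drops to a single bond and C4-C7 drops to a single bond; each is drawn double on the left.

The step drawn here, read from left to right, is a 1,3-dipolar cycloaddition of an azomethine ylide to an alkene.

Now the left side, atom by atom. In `CC/[CH:8]=[N+:1](\C)[CH2-:2]`, N1 carries the formal positive charge and a methyl group, C2 is a methylene end with the formal negative charge, and C8 carries an ethyl group and one hydrogen. In `C/[CH:4]=[CH:7]\CO`, C4 carries a methyl group and one hydrogen, and C7 carries a hydroxymethyl group and one hydrogen. C8 and C2 are both bonded to N1, and C4 is bonded to C7, so joining C8 to C4 and C2 to C7 closes a ring. The ring in the product has five members, four carbons and one nitrogen. On the right the formal charges are gone, and N1 is bonded to C8, C2 and its methyl group. The ethyl group stays on C8, the methyl group on C4 and the hydroxymethyl group on C7. C8, C4 and C7 come out as stereocentres as drawn, and C2 stays a methylene group.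

Conventions for these notes: energies are given in electronic energy at B3LYP-D3(BJ)/def2-SVP in the gas phase and a barrier is counted from the complex of the two partners, unless something else is named. By bond order is meant the Wiberg bond order in the IAO basis, by charge the IAO charge.

Now watch C8-C4 and C2-C7 along the path. At 25% of the stretch of the path in which the bonds change, the electronic energy at B3LYP-D3(BJ)/def2-SVP in the gas phase is 5.0 kcal/mol above the complex of the two partners, with C8-C4 at 2.59 Å (bond order 0.14), C2-C7 at 2.74 Å (0.13).

Where does the transition state lie? The transition state is reached at 42% of the stretch of the path in which the bonds change. The transition state on this path has endo shape, with the methyl group on C4 as the reference group.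

How high is the top of the climb? The calculation gives a barrier of 6.4 kcal/mol at B3LYP-D3(BJ)/def2-SVP in the gas phase, in electronic energy, above the complex of the two partners. Right beside it stands a barrier of 6.7 kcal/mol at ωB97M-V/def2-TZVP//B3LYP-D3(BJ)/def2-SVP in the gas phase, in electronic energy, above the complex of the two partners.

How far have the forming bonds come at that point? At the transition state the two forming bonds stand, on average, at 27% of their change in bond order; under 40% counts as early and over 60% as late, so it is early; the per cent of the stretch measures something else, the place on the way. The path has a single stage.

Back to C8-C4 and C2-C7 once more. At 98% of the stretch of the path in which the bonds change, the electronic energy at B3LYP-D3(BJ)/def2-SVP in the gas phase is 38.2 kcal/mol below the complex of the two partners, with C8-C4 at 1.69 Å (bond order 0.91), C2-C7 at 1.74 Å (0.91). The path goes on beyond the point at 98% of that stretch: the energy there is still 13.0 kcal/mol above the minimum at the product end of the path. The step has a reaction energy of -51.2 kcal/mol at B3LYP-D3(BJ)/def2-SVP in the gas phase, in electronic energy, between the minima at the two ends of the path. For steps of this kind the more reliable ωB97M-V/def2-TZVP puts the reaction energy about 9 kcal/mol lower than B3LYP-D3(BJ)/def2-SVP does, which would make it about -60 kcal/mol for this step.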